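`[CH:9]#[N+:4][NH-:2].CC(=O)OC[C:5]1=[CH:6]CCC1`

We start with the ring of five reacting atoms, C9, N4, N2, C6 and C5, and we write the whole reaction on the board: `[CH:9]#[N+:4][NH-:2].CC(=O)OC[C:5]1=[CH:6]CCC1>>CC(=O)OC[C@@:5]12CCC[C@@H:6]1[NH:2][N:4]=[CH:9]2`.

As drawn, from left to right, this step is a 1,3-dipolar cycloaddition of a nitrile imine to an alkene.

Let us read the left side slowly. C9 is a terminal carbon with one hydrogen, triply bonded to N4. N4 stands between C9 and N2 and carries the formal positive charge. N2 carries one hydrogen and the formal negative charge. In the partner, C5 and C6 are the two ends of the double bond in a five-membered carbon ring, and C5 also bears the methylene that holds the ester group.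

Now the right side. Two bonds form, C9-C5 and N2-C6. C5-C6 drops to a single bond. C9-N4 is drawn triple on the left and double on the right. The formal charges on N4 and N2 are gone from the drawing, and N2 still has its hydrogen. The new ring of five shares C5 and C6 with the old carbon ring, and C5 now has four carbon neighbours.

Two conventions go on the board. Unless something else is named, an energy here is an electronic energy at B3LYP-D3(BJ)/def2-SVP in the gas phase and a barrier is counted from the complex of the two partners. By bond order is meant the Wiberg bond order in the IAO basis.

We put our eyes on the atom pairs C9 and C5, N2 and C6. In the calculation, at 4% of the stretch of the path in which the bonds change, the electronic energy at B3LYP-D3(BJ)/def2-SVP in the gas phase is 6.1 kcal/mol above the complex of the two partners, with C9-C5 at 2.67 Å (bond order 0.06), N2-C6 at 2.66 Å (0.06).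

Where on the path does the transition state lie? The transition state is reached at 30% of the stretch of the path in which the bonds change.

How high does it stand? The climb comes out as a 9.5 kcal/mol barrier above the complex of the two partners, in electronic energy at B3LYP-D3(BJ)/def2-SVP in the gas phase. Beside it stands an 11.3 kcal/mol barrier above the complex of the two partners, in electronic energy at ωB97M-V/def2-TZVP//B3LYP-D3(BJ)/def2-SVP in the gas phase.

How far have the forming bonds come at the transition state? At the transition state the two forming bonds stand, on average, at 23% of their change in bond order; under 40% counts as early and over 60% as late, so it is early; the per cent of the stretch measures something else, the place on the way.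

Along the path the bonds change in one stage.

We look again at C9, C5, N2 and C6. The calculation finds that at 96% of the stretch of the path in which the bonds change, the electronic energy at B3LYP-D3(BJ)/def2-SVP in the gas phase is 44.6 kcal/mol below the complex of the two partners, with C9-C5 at 1.59 Å (bond order 0.94), N2-C6 at 1.70 Å (0.88).

The path goes on beyond the point at 96% of that stretch: the energy there is still 13.6 kcal/mol above the minimum at the product end of the path. The step has a reaction energy of -58.2 kcal/mol between the minima at the two ends of the path, in electronic energy at B3LYP-D3(BJ)/def2-SVP in the gas phase.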